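Start with what is drawn, `[H]/N=[C:7](\C)[OH:8].C[CH2:1]C>>[H]/N=[C:7](\C)[CH:1](C)C.[OH2:8]`. What sits on the reacting atoms? C7 carries a methyl group, a nitrogen joined by a double bond, and the hydroxyl oxygen O8. C1 is the central carbon of propane, with two methyl groups and H1 on it. Compare the two sides and you can name the changes: C1-C7 and H1-O8 form, and C1-H1 and C7-O8 break. The reacting atoms C1, H1, O8 and C7 form a ring of four atoms in the transition state.

What would you expect from these structures? The forecaster reasoned that nothing here would be pre-activated. The C1-H1 bond was thought to have no neighbouring group to polarize it. The hydroxyl on C7 was thought to be a poor leaving group unless protonated, and H1 would have to do that in the same motion. The forecaster judged that the barrier would come from two sigma bonds breaking and two forming at once. It reasoned that the step should be modestly downhill and that the transition state should be central. The forecaster expected H1 to lean toward O8, with C1-H1 changing before H1-O8. It also expected a single saddle point, no intermediate and one stage.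

Now walk along the path with me. One convention comes with it: unless something else is named, an energy here is an electronic energy at B3LYP-D3(BJ)/def2-SVP in the gas phase, and a barrier is counted from the complex of the two partners. By bond order is meant the Wiberg bond order in the IAO basis, by charge the IAO charge.

Keep your eye on H1 and its two partners, C1 and O8: at 24% of the stretch of the path in which the bonds change the electronic energy at B3LYP-D3(BJ)/def2-SVP in the gas phase is 53.0 kcal/mol above the complex of the two partners, with C1-C7 at 2.33 Å (bond order 0.06), H1-O8 at 1.63 Å (0.05), C1-H1 at 1.07 Å (0.77), C7-O8 at 1.57 Å (0.84).

Where does the transition state lie? The transition state lies at 53% of the stretch of the path in which the bonds change. The blind forecast that the transition state would be central holds: judged by how far the bond changes have come at the transition state, 51% on average (under 40% early, over 60% late), the transition state is central; the per cent of the stretch says where it lies on the way, which is another measure.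

How high is that point? The calculation gives a 94.0 kcal/mol barrier in electronic energy above the complex of the two partners at ωB97M-V/def2-TZVP//B3LYP-D3(BJ)/def2-SVP in the gas phase. The path itself has a 91.8 kcal/mol barrier in electronic energy above the complex of the two partners at B3LYP-D3(BJ)/def2-SVP in the gas phase. The blind forecast of 77.0 kcal/mol for the barrier in electronic energy above the complex of the two partners at B3LYP-D3(BJ)/def2-SVP in the gas phase was 14.8 kcal/mol too low.

Do the bonds change together or one after the other? C1-H1 is half changed at 50% of the stretch of the path in which the bonds change, and H1-O8 is half changed at 55% of that stretch. For the two heavy-atom bonds, C1-C7 is half changed at 57% of that stretch, and C7-O8 is half changed at 50% of that stretch. The blind forecast that C1-H1 would change before H1-O8 along the path stays open: the calculation does not settle it.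

And the new bond C1-C7 at the saddle point? At the transition state, C1-C7 is less advanced than C1-H1, and at the transition state, C1-C7 is less advanced than C7-O8.

On the shape of the whole path, the blind forecast that the path would run in one stage holds: the path runs in one stage.

Now take H1 and O8 again, along with C1 and C7: at 75% of the stretch of the path in which the bonds change the electronic energy at B3LYP-D3(BJ)/def2-SVP in the gas phase is 66.8 kcal/mol above the complex of the two partners, with C1-C7 at 1.95 Å (bond order 0.76), H1-O8 at 0.97 Å (0.80), C1-H1 at 1.85 Å (0.04), C7-O8 at 1.96 Å (0.20). The point at 75% of that stretch is not the path's end: its energy stands 65.8 kcal/mol above the minimum at the product end of the path. The whole step has a reaction energy in electronic energy between the minima at the two ends of the path at B3LYP-D3(BJ)/def2-SVP in the gas phase that comes to 1.0 kcal/mol.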